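Let us start with what you can read off the drawing, `CO/[CH:9]=[CH:5]/COC/[CH:3]=[CH:4]/[CH:8]=[CH2:2]`. At one end you have a chain of four carbons, C3, C4, C8 and C2, drawn with double bonds C4-C3 and C2-C8. C2 is a terminal methylene end. At the other end sits the double bond C9-C5, and C9 carries a methoxy group. What links the two ends? A chain of three atoms, a methylene group, an oxygen and another methylene group, running from C5 to C3.

Now look at the product, `CO[C@@H:9]1[CH2:2][CH:8]=[CH:4][C@@H:3]2COC[C@H:5]21`. C2-C9 forms and C3-C5 forms. C8-C4 rises to a double bond. C2-C8 drops to a single bond, C4-C3 drops to a single bond, and C9-C5 drops to a single bond. In the product as drawn you find a six-membered carbon ring sharing one edge with a five-membered ring that holds the oxygen of the link. The path we follow is the one whose transition state has the trans shape.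

What would you expect from the structures alone? A forecaster who saw no number expected both new bonds to close through a single transition state, so the path would run in one stage with no intermediate. The forecaster reasoned that the short link keeps C3 and C5 close, so C3-C5 should change before C2-C9. It thought that the methoxy group on C9 would also hold back bonding at that carbon. On the position, the forecaster argued that a strongly exothermic step should have its transition state before the midpoint, but it judged that the trans fusion and the slower bond would push it back, and its guess was central. For the height, the forecaster assumed a usual value for an intramolecular ring closure of this kind and expected the trans fusion to add something on top.

Before you walk the path, two conventions. On energies: unless something else is named, an energy here is an electronic energy at B3LYP-D3(BJ)/def2-SVP in the gas phase, and a barrier is counted from the minimum at the reactant end of the path. On the electronic measures, the charges are IAO charges and the bond orders are of Wiberg's kind, in the IAO basis.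

Where is the top of the path, and where do the four end atoms stand there? Look at the two gaps that must close: 43% into the stretch of the path in which the bonds change, the electronic energy at B3LYP-D3(BJ)/def2-SVP in the gas phase stands at 25.6 kcal/mol above the minimum at the reactant end of the path; C2-C9 is 2.34 Å long (bond order 0.33), C3-C5 is 2.13 Å long (0.40). And where is the saddle point? The transition state lies at 43% of the stretch of the path in which the bonds change. Now the position. The blind forecast that the transition state would be central does not hold: judged by how far the bond changes have come, the transition state is early.

How high is that? Along the path itself the calculation finds a barrier of 25.6 kcal/mol in electronic energy above the minimum at the reactant end of the path at B3LYP-D3(BJ)/def2-SVP in the gas phase. A single-point energy on the same geometries gives a barrier of 30.0 kcal/mol in electronic energy above the minimum at the reactant end of the path at ωB97M-V/def2-TZVP//B3LYP-D3(BJ)/def2-SVP in the gas phase. As for the height, the blind forecast of 27.0 kcal/mol for the barrier in electronic energy above the minimum at the reactant end of the path at B3LYP-D3(BJ)/def2-SVP in the gas phase was 1.4 kcal/mol too high, which counts as a hit.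

Now move on toward the product end and keep your eye on the same two distances and their bond orders. Here is a point beyond the top: 73% into the stretch of the path in which the bonds change, the electronic energy at B3LYP-D3(BJ)/def2-SVP in the gas phase stands at 8.9 kcal/mol above the minimum at the reactant end of the path; C2-C9 is 2.02 Å long (bond order 0.73), C3-C5 is 1.82 Å long (0.80).

Do the two new bonds take turns? For each of them the calculation marks one place on the path. C3-C5 reaches half of its change at 49% of the stretch of the path in which the bonds change. C2-C9 reaches half of its change at 54% of that stretch. On the sequence of the two, the blind forecast that C3-C5 would change before C2-C9 along the path stays open: the calculation does not settle it.

One question is left: does the path pause anywhere between the two ends? The forecast that the path would run in one stage holds: along the path the bonds change in one stage.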